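I read the drawing before anything else: `COC(=O)[C:1]#[N+:4][N-:9]C.C1COC([C:8]#[N:3])O1>>COC(=O)[c:1]1[n:4][n:9](C)[c:8](C2OCCO2)[n:3]1`.

The left-hand partner is `C[N-:9][N+:4]#[C:1]C(=O)OC`. C1 carries the ester group, so a carbonyl carbon sits right next to it. N9 carries a methyl group. N4 stands between C1 and N9 and holds no group at all. As drawn, N4 has the formal plus charge and N9 the formal minus charge. C1 is joined to N4 by a triple bond. I note that chain: C1, N4, N9.

The other partner is `[N:3]#[C:8]C1OCCO1`. C8 is the carbon of the cyano group, and N3 is its bare end. C8 is joined to N3 by a triple bond as well. C8 also carries the dioxolane ring, so the carbon next to C8 holds two ring oxygens.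

Now I match atoms across the arrow. C1 ends up bonded to N3. N9 ends up bonded to C8. So two bonds form: C1-N3 and N9-C8. On the right, C1, N4, N9, C8 and N3 all stand in one ring, and the links C1-N4 and N3-C8 sit inside it. The ester group stays on C1, the methyl group stays on N9, and the dioxolane ring stays on C8. Every atom on the left is still there on the right. I commit to that bookkeeping.

As drawn, from left to right, this step is a 1,3-dipolar cycloaddition of a nitrile imine to a nitrile.

That settles the connectivity. The path comes next, and I want energies and bond orders along it. For the path, energies are given in electronic energy at B3LYP-D3(BJ)/def2-SVP in the gas phase, unless something else is named, and a barrier is counted from the complex of the two partners. Charges are IAO charges and bond orders are Wiberg bond orders in the IAO basis.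

I keep my eye on two gaps: C1 to N3, and N9 to C8. 25% into the stretch of the path in which the bonds change, the electronic energy at B3LYP-D3(BJ)/def2-SVP in the gas phase stands at 12.0 kcal/mol above the complex of the two partners; C1-N3 is 2.25 Å long (bond order 0.19), N9-C8 is 2.32 Å long (0.16).

Where does the transition state lie? The transition state comes at 30% of the stretch of the path in which the bonds change.

How high does it stand? The calculation finds a 12.2 kcal/mol barrier in electronic energy above the complex of the two partners at B3LYP-D3(BJ)/def2-SVP in the gas phase. Beside it I set a 14.3 kcal/mol barrier in electronic energy above the complex of the two partners at ωB97M-V/def2-TZVP//B3LYP-D3(BJ)/def2-SVP in the gas phase.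

How far have the bond changes come at that point? Judged by how far the bond changes have come at the transition state, 17% on average (under 40% early, over 60% late), the transition state is early; the per cent of the stretch says where it lies on the way, which is another measure.

I stay with the same four atoms: C1, N3, N9 and C8. 48% into the stretch of the path in which the bonds change, the electronic energy at B3LYP-D3(BJ)/def2-SVP in the gas phase stands at 8.3 kcal/mol above the complex of the two partners; C1-N3 is 1.95 Å long (bond order 0.50), N9-C8 is 2.08 Å long (0.39). The point at 48% of that stretch is not the path's end: its energy stands 84.3 kcal/mol above the minimum at the product end of the path. The calculation gives a -76.0 kcal/mol reaction energy in electronic energy between the minima at the two ends of the path at B3LYP-D3(BJ)/def2-SVP in the gas phase.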